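Read from the structures as drawn, the reactant `C[CH2:4][CH2:2][N:5](O)[N:7]=[O:6]` has three groups on one nitrogen: N5 bears a hydroxyl group, the nitroso nitrogen N7 and a propyl chain, attached through its methylene carbon C2. The next carbon along the chain, C4, is a second methylene and bears the terminal methyl group. C4 has no bond to nitrogen in the reactant, and N7, whose neighbours are N5 and O6, has no bond to carbon. The step as a whole is `C[CH2:4][CH2:2][N:5](O)[N:7]=[O:6]>>O[N:5]=[CH2:2].C[CH2:4][N:7]=[O:6]`. Steps of two public data sets, computed anew, with the same pattern of forming, breaking and order-changing bonds between the same elements make up its class.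

One neutral molecule with no ring and no formal charge as drawn gives two molecules. Two bonds of the reactant break: C2-C4, which joins the two methylene carbons, and N5-N7, which joins the two nitrogens. One new bond forms, C4-N7, so the ethyl fragment made up of C4 and the methyl group ends up on N7. C2-N5 rises to a double bond. N7-O6 is drawn as a double bond on both sides of the arrow. The drawn structures show no hydrogen changing its atom. At the saddle point, C2, C4, N7 and N5 form a ring of four atoms, and N7-O6, a bond that changes, lies outside it. The products are formaldehyde oxime `[CH2:2]=[N:5]O`, where C2 is a terminal methylene and N5 keeps its hydroxyl group, and nitrosoethane `C[CH2:4][N:7]=[O:6]`, where C4 bears N7 in place of C2.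

Both barriers are electronic energies in the gas phase, counted from the minimum at the reactant end of the path, on geometries from B3LYP-D3(BJ)/def2-SVP. From B3LYP/def2-SVP to B3LYP-D3(BJ)/def2-SVP this step's barrier goes from 73.0 kcal/mol to 72.2 kcal/mol: by -0.8 kcal/mol. Among the 48 steps of its class computed alike the median move is -0.7 kcal/mol; between -1.4 kcal/mol and 0.0 kcal/mol lie eight of ten: this step lies inside that span. In eight of ten or more of these steps the class's median, added to the barrier at B3LYP/def2-SVP, gave the barrier at B3LYP-D3(BJ)/def2-SVP to within 0.7 kcal/mol: on a next step of the class computed alike allow for that much. For this step the sum is 72.3 kcal/mol and the barrier at B3LYP-D3(BJ)/def2-SVP 72.2 kcal/mol: 0.1 kcal/mol apart, within the allowance; taken as it is, the barrier at B3LYP/def2-SVP misses that at B3LYP-D3(BJ)/def2-SVP by 0.8 kcal/mol; this step is itself among the 48 steps counted.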